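I look at the drawing first: `CCOC(=O)[C:3]1=[CH:9][C@@H:4]([SiH3:7])[CH:1]=[CH:8]1>>CCOC(=O)[C:3]1=[CH:8][C@H:1]([SiH3:7])[CH:4]=[CH:9]1`. On the left the silyl group sits on C4 and the ester group sits on C3. C4 carries one hydrogen and is bonded to C9 and C1. C3 is bonded to C9 and C8. The ring has five atoms. On the right the silyl group sits on C1 and the ester group still sits on C3. I read the changes off that. Si7-C1 forms. Si7-C4 breaks. C4-C9 rises to a double bond. C8-C3 rises to a double bond. C1-C8 drops to a single bond. C3-C9 drops to a single bond. The step drawn here, read from left to right, is a [1,5]-sigmatropic shift of a silyl group around a cyclopentadiene ring.

I ask what one would expect from these structures. The forecaster reasoned that the ring would hold silicon close to C4 and C1 at once. The forecaster reasoned that silicon should move easily because its large valence orbitals could bridge two carbons and its bond to carbon would be weak. The forecaster argued that the two ends of the path would be mirror images through C3. It concluded that the step should be thermoneutral and that the transition state should sit at the midpoint. The forecaster pictured the breaking and the forming as one continuous motion. It expected a single stage with no intermediate. It also thought the ester group on the ring would help the silicon a little.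

Now I walk the path. The level is B3LYP-D3(BJ)/def2-SVP in the gas phase and the energies are given in electronic energy, unless something else is named; a barrier is counted from the minimum at the reactant end of the path. The bond orders are of Wiberg's kind, in the IAO basis. I start with silicon between C4 and C1. 1% into the stretch of the path in which the bonds change, the electronic energy at B3LYP-D3(BJ)/def2-SVP in the gas phase stands at 2.1 kcal/mol above the minimum at the reactant end of the path; Si7-C1 is 2.59 Å long (bond order 0.07), Si7-C4 is 1.94 Å long (0.76). Do Si7-C1 and Si7-C4 change together or one after the other? Si7-C1 reaches half of its change at 50% of the stretch of the path in which the bonds change, and Si7-C4 reaches half of its change at 50% of that stretch. The blind forecast that the two bonds would change together along the path is left without a verdict here. Where does the transition state lie? The transition state comes at 50% of the stretch of the path in which the bonds change. The blind forecast that the transition state would be central holds: judged by how far the bond changes have come, the transition state is central. My next stop is that saddle point, with silicon between C1 and C4. 50% into the stretch of the path in which the bonds change, the electronic energy at B3LYP-D3(BJ)/def2-SVP in the gas phase stands at 13.6 kcal/mol above the minimum at the reactant end of the path; Si7-C1 is 2.16 Å long (bond order 0.42), Si7-C4 is 2.16 Å long (0.42). At 50% of that stretch the path is not yet at its end: the energy there lies 13.7 kcal/mol above the minimum at the product end of the path. The calculation gives a reaction energy in electronic energy between the minima at the two ends of the path at B3LYP-D3(BJ)/def2-SVP in the gas phase that comes to -0.1 kcal/mol. How high is the climb? The climb comes out as a 13.6 kcal/mol barrier in electronic energy above the minimum at the reactant end of the path at B3LYP-D3(BJ)/def2-SVP in the gas phase. Right beside it stands a 12.0 kcal/mol barrier in electronic energy above the minimum at the reactant end of the path at ωB97M-V/def2-TZVP//B3LYP-D3(BJ)/def2-SVP in the gas phase. On the height, the blind forecast of 14.0 kcal/mol for the barrier in electronic energy above the minimum at the reactant end of the path at B3LYP-D3(BJ)/def2-SVP in the gas phase came out 0.4 kcal/mol too high, which counts as a hit. And the overall shape of the path? The blind forecast that the path would run in one stage holds: the path runs in one stage.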